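The forecaster could see the structures, the bonds that change, the level and the medium, and it could see no number of the calculation. The step in question is `Clc1ccc([B:8](c2ccc(Cl)cc2)[CH2:4][C:7]#[N:9])cc1>>Clc1ccc([B:8](c2ccc(Cl)cc2)[N:9]=[C:7]=[CH2:4])cc1`. The step drawn here, read from left to right, is a 1,3 shift of boron from carbon to nitrogen in alpha-boryl nitriles.

What can anyone read off the drawing? On the left, B8 carries two chlorophenyl groups and the methylene carbon C4, and C4 carries the cyano group. On the right, B8 sits on N9, and N9, C7 and C4 stand in a cumulated chain that ends in a methylene. B8-N9 forms and B8-C4 breaks. C4-C7 is drawn single on the left and double on the right, while C7-N9 is drawn triple on the left and double on the right.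

What would such a shift cost, and what would its saddle point look like? The forecaster pictured the empty orbital on B8 sliding across the cyano group from the carbon end to the nitrogen end. It reasoned that the cyano pi system would feed that orbital while B8-C4 weakens. The forecaster concluded that the migrating group would never lose bonding completely, and that this would keep the barrier below the cost of a purely thermal rupture. The forecaster expected the two aryl groups to temper the acidity of boron and the chlorine atoms to counteract that in part. It expected the bending of the cyano unit to add to the cost. The forecaster expected B8 to stand between its two partners at the transition state, with B8-C4 stretched beyond a normal bond and B8-N9 still longer than a finished one. The symmetric look of the shift should place the transition state near the centre of the path.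

The first thing to settle is how many stages there are. The path runs in one stage, and its saddle point has a single imaginary frequency of 284i cm-1.

How high is that saddle point? Unless the sentence names something else, read every energy as free energy (low modes after Grimme, 1 atm) at ωB97M-V/def2-TZVP on geometries from B3LYP-D3(BJ)/def2-SVP in the gas phase and every barrier as measured from the minimum at the reactant end of the path. Keeping the structures of the saddle point and of the minima on both sides as B3LYP-D3(BJ)/def2-SVP gave them, the barrier in free energy (low modes after Grimme, 1 atm) above the minimum at the reactant end of the path in the gas phase is 27.9 kcal/mol at B3LYP-D3(BJ)/def2-SVP, 28.2 kcal/mol at B3LYP-D3(BJ)/6-31G(d), 29.7 kcal/mol at B3LYP-D3(BJ)/def2-TZVP, 25.0 kcal/mol at M06-2X/def2-TZVP and 26.4 kcal/mol at ωB97M-V/def2-TZVP. The blind forecast of 24.0 kcal/mol for the barrier in free energy (low modes after Grimme, 1 atm) above the minimum at the reactant end of the path at ωB97M-V/def2-TZVP//B3LYP-D3(BJ)/def2-SVP in the gas phase came out 2.4 kcal/mol too low.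

And how do the two ends of the path compare? The shift comes with a reaction energy of -1.0 kcal/mol at ωB97M-V/def2-TZVP//B3LYP-D3(BJ)/def2-SVP in the gas phase, in free energy (low modes after Grimme, 1 atm), between the minima at the two ends of the path.

Now the geometry, where two distances have to be known. For the breaking bond the optimised structures have B8-C4 at 1.61 Å at the reactant end of the path and B8-C4 at 2.04 Å at the transition state. The forecast of 1.95 Å for B8-C4 came out 0.09 Å too short, which counts as a hit. For the forming bond the calculation has B8-N9 at 1.41 Å at the product end of the path and B8-N9 at 1.71 Å at the transition state. The forecast of 1.85 Å for B8-N9 came out 0.14 Å too long, which counts as a hit.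

Distances alone leave a sceptic wanting more, so the electrons come next. The bond orders are of Wiberg's kind, in the IAO basis and the charges are IAO charges, at B3LYP-D3(BJ)/def2-SVP.

What do the three atoms concerned carry? The calculation assigns a charge of 0.27 e on B8 at the reactant end of the path and a charge of 0.28 e on B8 at the transition state. For the carbon end there is a charge of -0.41 e on C4 at the reactant end of the path and a charge of -0.35 e on C4 at the transition state. For the nitrogen end there is a charge of -0.25 e on N9 at the reactant end of the path and a charge of -0.24 e on N9 at the transition state.

Which atoms move in the motion across the saddle point? B8-C4 makes up 78% of the stretching of the two forming and breaking bonds in the imaginary mode, and B8-N9 makes up 22% of the stretching of the two forming and breaking bonds in the imaginary mode.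

How much of each bond's change is done at the top? The two bonds to boron show a bond order of 0.59 for B8-N9 at the transition state and a bond order of 0.45 for B8-C4. Along the chain the calculation has a bond order of 1.37 for C4-C7 and a bond order of 2.21 for C7-N9. B8-N9 has made 47% of its change in bond order, and B8-C4 has made 58% of its change in bond order. On average the two forming and breaking bonds stand at 52% of their change in bond order, and the calculation adds a synchronicity of 0.90 at the transition state. On the place of the saddle point along the path, the blind forecast that the transition state would be central holds: this is a central transition state.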